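`CN(C)C(=O)[CH:7]=[N+:5]=[N-:9].C[C:2]#[C:3]Br`

The ring of atoms to watch has five members, C7, N5, N9, C2 and C3, and it stands closed on the product side of `CN(C)C(=O)[CH:7]=[N+:5]=[N-:9].C[C:2]#[C:3]Br>>CN(C)C(=O)[C@H:7]1[N:5]=[N:9][C:2](C)=[C:3]1Br`.

The step drawn here, read from left to right, is a 1,3-dipolar cycloaddition of a diazo compound to an alkyne.

On the left are two separate molecules. The diazo compound carries a dimethylamide group and one hydrogen on C7. Its diazo unit is the chain of C7, N5 and N9, with a formal plus charge on N5 and a formal minus charge on N9. In the alkyne, C2 and C3 are joined by a triple bond, with a methyl group on C2 and a bromine atom on C3.

On the right is one molecule. Two bonds are new there: C7-C3 joins the carbon end of the diazo unit to the alkyne carbon that bears bromine, and N9-C2 joins the nitrogen end to the alkyne carbon that bears the methyl group. Each new bond has one end in each starting molecule. N5, the middle atom of the chain, takes no new bond. No connection between two atoms is gone altogether: C7-N5 drops to a single bond, and C3-C2 drops to a double bond. The product as drawn carries no formal charges. C7 now holds four different groups, and the drawing gives it a defined configuration.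

Both reaction energies are taken between the separate, relaxed molecules of the two sides, the reactant side's energy being taken off the product side's; throughout this class two molecules become one; the geometries, the harmonic frequencies and the energies all come from one level, B3LYP-D3(BJ)/def2-SVP in the gas phase; free energies are for ideal gases at 298.15 K, each species at 1 atm. The correction of this step is +17.1 kcal/mol: its reaction energy is -53.0 kcal/mol in electronic energy and -35.9 kcal/mol in free energy. By itself the entropy term is +14.3 kcal/mol: of two molecules' translation and rotation only one molecule's is left in the product; beside the entropy term stands +2.8 kcal/mol of zero-point energy and thermal enthalpy. Across all classes, over 22,021 computed steps in which two molecules become one (none larger than 28 non-hydrogen atoms), the middle one of the corrections is +18.1 kcal/mol; four in five stay between +16.1 kcal/mol and +19.7 kcal/mol; where no class is known, add 18.1 kcal/mol to the electronic reaction energy and keep a margin of 2.0 kcal/mol. The margin is too narrow for some kinds of joining, though, whose correction is only about 15 kcal/mol. In this class by itself 479 steps are counted: a median correction of +17.6 kcal/mol, with four in five from +15.8 kcal/mol to +19.3 kcal/mol; this step's own correction lies inside that range. With the class known, add 17.6 kcal/mol to a further step's electronic reaction energy to get the one in free energy, with a margin of 1.8 kcal/mol (how far that range reaches from its median); both margins are on the correction between the two kinds of energy, neither on the level's own error. The coarser rule, worked on this step, gives -34.9 kcal/mol where the calculation has -35.9 kcal/mol: 1.0 kcal/mol apart, inside the coarser rule's margin of 2.0 kcal/mol. With the class known, -53.0 kcal/mol plus 17.6 kcal/mol comes to -35.4 kcal/mol, which leaves 0.5 kcal/mol to the computed -35.9 kcal/mol, inside the class's margin of 1.8 kcal/mol; here the class's rule comes nearer.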